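`CC/[CH:8]=[N+:6](/C)[O-:9].FC(F)[C:2]#[CH:1]`

The ring of atoms in which the bonds change has five members, C8, N6, O9, C1 and C2, and it is assembled from the two molecules of this reaction: `CC/[CH:8]=[N+:6](/C)[O-:9].FC(F)[C:2]#[CH:1]>>CC[C@@H:8]1[N:6](C)[O:9][CH:1]=[C:2]1C(F)F`. The first molecule is a nitrone. In it, C8 is doubly bonded to N6, which carries the formal positive charge, while O9, singly bonded to N6, carries the formal negative charge. A methyl group sits on N6, and C8 bears an ethyl group and one hydrogen. The second molecule is a terminal alkyne, with C1 and C2 joined by the triple bond; C1 bears a hydrogen, and C2 bears a difluoromethyl group. A new bond, C8-C2, forms between the carbon of the nitrone and the substituted carbon of the alkyne, and a new bond, O9-C1, forms between the oxygen of the nitrone and the terminal carbon of the alkyne. In the same step C8-N6 drops to a single bond and C2-C1 drops to a double bond. The product is an uncharged five-membered ring in which C8 is a stereocentre.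

A card (the numbers of one class's reactions, counted together) of this reaction's class rests on 43 reactions that we have computed ourselves; each is, as drawn, a 1,3-dipolar cycloaddition of a nitrone to an alkyne; they all pair a nitrone with a terminal alkyne; the card takes, of each reaction, the path that bonds the substituted carbon of the alkyne to the carbon end of the dipole. What changes across the card's reactions: the group on the nitrone's carbon and the group on the triple bond; apart from that they are drawn alike. The setting: electronic energy, ωB97M-V/def2-TZVP//B3LYP-D3(BJ)/def2-SVP, the gas phase; a barrier is measured from the separated molecules. The barriers on the card centre on a median of 9.8 kcal/mol and, for eight of ten, stay between 7.8 kcal/mol and 16.5 kcal/mol. The card's test on itself: each member is left out in turn and given the median of the others; the mean absolute error is 2.6 kcal/mol, and 53% of the estimates lie within two kcal/mol. Left out in its turn, this reaction is given 9.9 kcal/mol. Computed for this reaction itself, the barrier is 8.7 kcal/mol. That lies inside the span of the card's middle eight tenths. The estimate stands 1.2 kcal/mol too high, which is smaller than the 2.6 kcal/mol that the card errs by on the mean. At the saddle point, eight of ten of the card's reactions show C8-C2 at 2.22 Å to 2.32 Å; estimate 2.25 Å, calculation 2.23 Å; eight of ten of the card's reactions show O9-C1 at 1.95 Å to 2.09 Å; estimate 2.02 Å, calculation 2.09 Å.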